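A hydroxyl group and a hydrogen share one ring carbon in `OC1CN=NN1`, whose neighbours in the ring are a methylene carbon and a nitrogen bearing its own hydrogen; the step as drawn is `C1N=NN[CH:1]1[OH:7]>>C1N=NN[C:1]1=[O:7].[H][H]`. A class here gathers steps in which the same bonds change; in this step a hydrogen-hydrogen bond forms, a carbon-hydrogen bond breaks, a hydrogen-oxygen bond breaks and a carbon-oxygen single bond becomes a double bond; its fellow members are steps that start from one molecule, from two public data sets, recomputed here. Membership goes by the changing bonds and by which of them share an atom, not by what else the molecule bears; the largest member has 9 non-hydrogen atoms. The reactant is a five-membered ring of two carbons and three nitrogens. From the nitrogen on C1 the ring runs on to a second nitrogen, which is doubly bonded to a third, and that third nitrogen is joined to the methylene carbon. C1 carries the hydroxyl oxygen O7 and the hydrogen H1, and O7 carries the hydrogen H7. The two hydrogens that react stand on neighbouring atoms. C1-H1 breaks and O7-H7 breaks, and H7-H1 forms between the two hydrogens, which depart as dihydrogen, `[H][H]`. C1-O7 rises to a double bond. At the saddle point C1, O7, H7 and H1 form a ring of four atoms. The product `[O:7]=[C:1]1CN=NN1` carries a carbonyl group at C1, which now bears no hydrogen and stands between the methylene carbon and the ring nitrogen with its hydrogen. Both barriers are electronic energies in the gas phase, counted from the minimum at the reactant end of the path, on geometries from B3LYP-D3(BJ)/def2-SVP. Between B3LYP/def2-SVP and B3LYP-D3(BJ)/def2-SVP this step's barrier moves by -0.8 kcal/mol: from 79.5 kcal/mol to 78.7 kcal/mol. The 106 steps of its class computed alike show -0.5 kcal/mol in the median for that change, eight of ten between -1.0 kcal/mol and -0.3 kcal/mol: this step lies inside that span. A small median move, -0.5 kcal/mol: the allowance is what to mind; for a next step of this class computed alike, add the class's median to its barrier at B3LYP/def2-SVP and allow 0.5 kcal/mol either way for the barrier at B3LYP-D3(BJ)/def2-SVP: the sum lay that near in eight of ten or more of the steps counted. If nothing is added, this step's barrier at B3LYP/def2-SVP is 0.8 kcal/mol off the one at B3LYP-D3(BJ)/def2-SVP; once the median is added the distance is 0.3 kcal/mol (the sum: 79.0 kcal/mol): within the allowance. This step is one of the 106 steps counted.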